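What did the forecaster have to work with? It had the drawn structures, the list of changing bonds, the level and the medium, and no number from any calculation. The reactant is `C#[C:3]/[N:8]=[C:5](/N)[N:7]=C`, and the products are `N[C:5]#[N:8]` and `C#[C:3][N:7]=C`.

What do the drawings themselves say? In the reactant C3, the inner carbon of the ethynyl group, sits on N8. N8 is doubly bonded to C5. C5 carries the amino group and is singly bonded to N7, the nitrogen that bears the methylene group. Between the reactant and the products, N8-C3 breaks, C5-N7 breaks and N7-C3 forms. In the products C5 and N8 share a triple bond, and C3 is bonded to N7. The four reacting atoms C3, N8, C5 and N7 make up a ring of four atoms at the saddle point.

How did the forecaster reason toward a barrier? The forecaster reasoned that a transfer through four centres should be costly, because the migrating carbon would have to bond to two close-lying nitrogens at once. It reasoned that the linear geometry at the alkyne carbon would make such bridging awkward. The forecaster thought that the in-plane pi system of the alkyne could reach both nitrogens and would ease the cost somewhat. It also expected the strong triple bond made in the nitrile product, with the amino group assisting, to keep the barrier from becoming extreme.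

What did it picture for the geometry? The forecaster pictured the bond from the central carbon to the imine nitrogen as well stretched at the saddle point. It expected the bond from the old nitrogen to the ethynyl carbon to be about equally far from intact and from broken. The forecaster concluded that the transition state would be central.

What does the saddle point look like in the calculation? The calculation gives N7-C3 at 1.42 Å and N8-C3 at 1.98 Å and C5-N7 at 1.49 Å at the transition state. For the electronic description, charges are IAO charges and bond orders are Wiberg bond orders in the IAO basis, at B3LYP-D3(BJ)/def2-SVP on the data set's geometries. The two breaking bonds can be set side by side: the bond order of N8-C3 at the transition state, 0.40, is smaller than that of C5-N7, 0.84. The forming bond shows a bond order of 0.99 for N7-C3 at the transition state, and the bond inside the nascent nitrile shows a bond order of 1.92 for C5-N8.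

How far has each bond changed? On the forming bond, N7-C3 stands at 79% of its change in bond order. On the two breaking bonds, N8-C3 stands at 67% of its change in bond order, and C5-N7 stands at 23% of its change in bond order. As an average, the three forming and breaking bonds have made 57% of their change in bond order on average.

How high is the saddle point? On conventions, energies are given in electronic energy at B3LYP-D3/TZVP in the gas phase, unless something else is named, and a barrier is counted from the reactant as the data set optimised it on its own. The energies are the RGD1 data set's own, at B3LYP-D3/TZVP; the set assigned the saddle point to this reaction with a trained classifier and reports no path followed from it at a DFT level; bond orders and charges are ours, at B3LYP-D3(BJ)/def2-SVP on the data set's geometries. The calculation gives a 75.0 kcal/mol barrier in electronic energy at B3LYP-D3/TZVP in the gas phase (above the reactant as the data set optimised it on its own). For the two sides it gives a reaction energy of 21.0 kcal/mol in electronic energy at B3LYP-D3/TZVP in the gas phase (between the molecules of the two sides, each as the data set optimised it on its own). For the back reaction it gives a reverse barrier in electronic energy at B3LYP-D3/TZVP in the gas phase (above the separate products, each as the data set optimised it on its own) that comes to 54.0 kcal/mol.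

What became of each item? On the barrier: the blind forecast of 45.0 kcal/mol for the barrier in electronic energy at B3LYP-D3/TZVP in the gas phase (above the reactant as the data set optimised it on its own) was 30.0 kcal/mol too low. On the bond from N8 to the ethynyl carbon: the blind forecast of 1.80 Å for N8-C3 at the transition state was 0.18 Å too short. On the bond from C5 to the imine nitrogen: the forecast of 1.90 Å for C5-N7 was 0.41 Å too long. On the position of the saddle point: the blind forecast that the transition state would be central holds: this is a central transition state.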